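`COC[C:1](/[CH:5]=[N:8]/C)=[CH:3]/[O:2][SiH:9](C)C`

N8-Si9 has to be made and O2-Si9 has to be broken, and you can read both off the reaction as drawn: `COC[C:1](/[CH:5]=[N:8]/C)=[CH:3]/[O:2][SiH:9](C)C>>COC/[C:1](=[CH:5]/[N:8](C)[SiH:9](C)C)[CH:3]=[O:2]`. The step drawn here, read from left to right, is a 1,5-shift of a silyl group from oxygen to nitrogen. What are you looking at on the left? The reactant is one molecule, `C/[N:8]=[CH:5]/[C:1](=[CH:3]\[O:2][SiH:9](C)C)COC`, built around C1, which carries a methoxymethyl group and two further branches. One branch is the double bond from C1 to C3: C3 bears one hydrogen and O2, and O2 holds Si9, a silicon with one hydrogen and two methyl groups. The other branch is C5, which bears one hydrogen and stands in a double bond to N8, and N8 carries a methyl group. And what is new on the right, in `COC/[C:1]([CH:3]=[O:2])=[CH:5]/[N:8](C)[SiH:9](C)C`? You now find Si9 on N8, which bears that silicon and its methyl group. C3-O2 rises to a double bond, which makes C3 an aldehyde carbon, and C1-C3 drops to a single bond. C5-C1 rises to a double bond, and N8-C5 drops to a single bond. Counted from the reactant at its lowest located minimum: electronic energies, gas phase, geometries from B3LYP-D3(BJ)/def2-SVP throughout. This step's barrier is 3.5 kcal/mol at B3LYP-D3(BJ)/def2-SVP and 4.1 kcal/mol at ωB97M-V/def2-TZVP: it moves by +0.6 kcal/mol. Eight of ten of the 64 steps of its class computed alike show a move between -0.7 kcal/mol and +2.1 kcal/mol, with a median of +0.2 kcal/mol: this step lies inside that span. In the median the class hardly moves, by +0.2 kcal/mol: what matters is the allowance; what carries over to a next step computed alike is the barrier at B3LYP-D3(BJ)/def2-SVP plus the class's median, with an allowance of 1.9 kcal/mol, as an estimate of the barrier at ωB97M-V/def2-TZVP: the sum lay that near in eight of ten or more of the steps counted. This step's own barriers, 3.5 kcal/mol at B3LYP-D3(BJ)/def2-SVP and 4.1 kcal/mol at ωB97M-V/def2-TZVP, differ by 0.6 kcal/mol; the sum with the median, 3.7 kcal/mol, is 0.4 kcal/mol off, within the allowance. This step is itself among the 64 steps counted.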